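Which bonds change in the step `C[C@H]1C[CH2:7][O:6]1>>C[C@H]1C[C-:7]=[O+:6]1.[H][H]`, and how high is its barrier? H7a-H7b has to be made, and C7-H7a and C7-H7b have to be broken, while C7-O6 rises to a double bond. By its class are meant the steps of two public data sets, computed anew, that share its pattern of bonds formed, broken and changed in order between the same elements. The reactant, `C[C@H]1C[CH2:7][O:6]1`, is an oxetane: a saturated four-membered ring of one oxygen and three carbons, carrying one methyl group. Going round the ring from O6, one meets C7, then an unlabelled methylene carbon, then a carbon that bears the methyl group and a hydrogen and is bonded to O6. That methyl-bearing carbon is the one stereocentre of the molecule, and its configuration is drawn alike on both sides of the arrow. C7 is also a methylene carbon: it carries H7a and H7b, and its other two bonds go to O6 and to the unlabelled ring carbon. O6 has two single bonds, one to C7 and one to the methyl-bearing carbon, and the reactant as drawn has no formal charge on any atom. Both hydrogens come from the same carbon, and they end as one molecule, `[H][H]`, bonded to each other alone. Neither of them goes to O6 or to any other ring atom. At the saddle point, H7a, H7b and C7 form a ring of three atoms, and C7-O6 lies outside it. The other product, `C[C@H]1C[C-:7]=[O+:6]1`, keeps the four-membered ring, with C7 and O6 now joined by a double bond, C7 bearing a formal negative charge and O6 a formal positive charge. Gas phase, electronic energies, barriers from the minimum at the reactant end of the path; the geometries come from B3LYP-D3(BJ)/def2-SVP. -0.8 kcal/mol: by so much this step's barrier moves from B3LYP/def2-SVP, 87.4 kcal/mol, to B3LYP-D3(BJ)/def2-SVP, 86.6 kcal/mol. That move has a median of -0.7 kcal/mol in its class (75 steps computed alike) and runs from -0.9 kcal/mol to -0.5 kcal/mol in eight of ten: this step lies inside that span. What to allow for on a next step of this class computed alike: 0.2 kcal/mol around the barrier at B3LYP/def2-SVP with the class's median added, as in eight of ten or more of these steps. This step's own sum, 86.7 kcal/mol, misses its barrier at B3LYP-D3(BJ)/def2-SVP by 0.1 kcal/mol: within the allowance; without the median added the miss is 0.8 kcal/mol; this step is itself among the 75 steps counted.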